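`Brc1ccc([C:5](=[O:8])[N-:2][N+:3]#[C:9]c2ccccc2)cc1`

Is the bond C9-O8 made, and is any bond broken, in this reaction: `Brc1ccc([C:5](=[O:8])[N-:2][N+:3]#[C:9]c2ccccc2)cc1>>Brc1ccc(-[c:5]2[o:8][c:9](-c3ccccc3)[n:3][n:2]2)cc1`? As drawn, from left to right, this step is a ring closure of an N-acyl nitrile imine to a 1,3,4-oxadiazole.

What do you have on the left? You have an open chain. C5 is double-bonded to O8 and single-bonded to N2, N2 is bonded to N3, and N3 is triple-bonded to C9. N2 carries a formal negative charge and N3 a formal positive charge, so the molecule as a whole is neutral. What sits at the two ends of that chain? C5 bears a benzene ring with a bromine atom in the para position, and C9 bears a plain phenyl ring.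

And on the right? You have a neutral molecule built around a five-membered ring, with no formal charge on either nitrogen. Which atoms make up that ring? Read it off: O8, C9, N3, N2, C5, and back to O8. The new bond is C9-O8, and it closes the ring. O8 now has two neighbours, C5 and C9, where on the left it had C5 alone.

Is anything gone? You will find no pair of bonded atoms on the left that comes apart on the right. What you do find, if you write the ring with alternating double bonds, is a change of drawn order. C5-O8 drops to a single bond. N2-C5 rises to a double bond. C9-N3, a triple bond on the left, is a double bond on the right.

Each reaction energy is taken between the reactant and the product, each at its lowest located minimum; electronic energies in the gas phase are used throughout; the two levels differ in how the energy is computed, not in the structures: the geometries are those of B3LYP-D3(BJ)/def2-SVP. At B3LYP-D3(BJ)/def2-SVP this step's reaction energy is -31.5 kcal/mol; at ωB97M-V/def2-TZVP it is -39.9 kcal/mol: a shift of -8.4 kcal/mol. Within the class, over 134 counted steps, the shift has its median at -8.9 kcal/mol; -9.7 kcal/mol to -8.1 kcal/mol holds eight of ten; this step, one of those counted, lies inside that span. Given a further step of the class, the estimate of the reaction energy at ωB97M-V/def2-TZVP is the value at B3LYP-D3(BJ)/def2-SVP less 8.9 kcal/mol, usually to within 0.8 kcal/mol, as far as that span reaches from the median; that margin is on the change of level alone. Applied to this step, the rule turns -31.5 kcal/mol into -40.4 kcal/mol (less 8.9 kcal/mol), against -39.9 kcal/mol at ωB97M-V/def2-TZVP; the two values lie 0.5 kcal/mol apart, inside the margin.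

How often such an estimate holds was counted on some computed cases of the class; for further cases it may hold less often.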